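For the step `N#Cc1ccc([C:1]([O:9][CH2:8][C:3]#[CH:2])=[CH2:6])cc1>>N#Cc1ccc([C:1](=[O:9])[CH2:6][CH:2]=[C:3]=[CH2:8])cc1`, which bonds change, how high is the barrier and what does the transition state look like?

At the sight of these structures the forecaster reasoned that C6, C1, O9, C8, C3 and C2 should form a cyclic array of six atoms. It expected the triple bond to slide over and leave an allene with C3 at its centre. The forecaster reasoned that the alkyne partner should be a poorer acceptor than an alkene, since the linear carbon C2 would have to bend while bonding. It expected the para cyano group to pull electron density from the ring, and it mistakenly thought that this would make the oxygen end less willing to release C8, though such a pull makes that end a better leaving group. The forecaster concluded that the barrier should sit a little above that of the parent allyl case. The forecaster mistakenly reasoned that an ionic form with an oxygen-stabilised cation and a propargyl fragment should be accessible (heterolysis of O9-C8 would instead give an enolate anion and a propargyl cation). From this it expected the loosening of O9-C8 to outrun the making of C6-C2, with the new bond the longer of the two at the saddle point. It expected the gain from turning an enol ether into a conjugated aryl ketone to pull the saddle point toward the reactant. The forecaster pictured the cyclic geometry roughly midway between the two minima, and it concluded that the transition state should be central.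

As drawn, from left to right, this step is a propargyl Claisen-type [3,3]-sigmatropic rearrangement to an allene.

The drawing settles the bonds. C6-C2 forms and O9-C8 breaks. C1-O9 rises to a double bond and C6-C1 drops to a single bond, so a ketone appears at C1. C8-C3 rises to a double bond and C3-C2 drops to a double bond, so the product carries an allene with C3 at its centre. The ring with its para cyano group stays on C1 in both structures.

The path has a single stage. Now the energies: energies are given in electronic energy at PBE0-D3(BJ)/def2-TZVP//B3LYP-D3(BJ)/def2-SVP in the gas phase, unless something else is named, and a barrier is counted from the minimum at the reactant end of the path. The calculation assigns the step a reaction energy of -29.1 kcal/mol in electronic energy between the minima at the two ends of the path at PBE0-D3(BJ)/def2-TZVP//B3LYP-D3(BJ)/def2-SVP in the gas phase. The barrier in electronic energy above the minimum at the reactant end of the path in the gas phase, always with the saddle point and the minima on both sides as optimised at B3LYP-D3(BJ)/def2-SVP, comes to 22.0 kcal/mol at B3LYP-D3(BJ)/def2-SVP, 26.2 kcal/mol at M06-2X/6-31G(d), 21.7 kcal/mol at PBE0-D3(BJ)/def2-SVP, 27.2 kcal/mol at ωB97X-D/def2-SVP and 21.5 kcal/mol at PBE0-D3(BJ)/def2-TZVP. The blind forecast of 30.5 kcal/mol for the barrier in electronic energy above the minimum at the reactant end of the path at PBE0-D3(BJ)/def2-TZVP//B3LYP-D3(BJ)/def2-SVP in the gas phase was 9.0 kcal/mol too high. As for a surrounding medium, going from the gas phase to the SMD (solvation model based on density) continuum model of acetonitrile at B3LYP-D3(BJ)/def2-SVP, in electronic energy, moves the barrier, counted from the reactant at its lowest located minimum, by 0.9 kcal/mol, which counts as about the same. Going from the gas phase to the SMD (solvation model based on density) continuum model of toluene at B3LYP-D3(BJ)/def2-SVP, in electronic energy, moves the barrier, counted from the reactant at its lowest located minimum, by 0.8 kcal/mol, which counts as about the same.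

Next, the geometry of the saddle point. The breaking bond starts from O9-C8 measuring 1.43 Å at the reactant end of the path. Next comes O9-C8 measuring 1.64 Å at the transition state. The forecast of 1.95 Å for O9-C8 was 0.31 Å too long. The new bond ends up as C6-C2 measuring 1.52 Å at the product end of the path. On the way there stands C6-C2 measuring 2.05 Å at the transition state. The forecast of 2.25 Å for C6-C2 was 0.20 Å too long.

How far have the bonds come? The bond orders are of Wiberg's kind, in the IAO basis and the charges are IAO charges, at B3LYP-D3(BJ)/def2-SVP. The optimised structure has C6-C2 with a bond order of 0.42 at the transition state and O9-C8 with a bond order of 0.66. Around C1 the saddle point carries C1-O9 with a bond order of 1.24 and C6-C1 with a bond order of 1.43. Around C3 it carries C8-C3 with a bond order of 1.26 and C3-C2 with a bond order of 2.40. C6-C2 has covered 42% of the way to its product bond order, and O9-C8 has covered 29% of the way to its product bond order. By this measure, the forecast that the loosening of O9-C8 would outrun the making of C6-C2 does not hold. On average the two forming and breaking bonds stand at 36% of their change in bond order. The calculation also assigns a synchronicity of 0.82 at the transition state. The blind forecast that the transition state would be central does not hold: the saddle point is early.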